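Let us start with what sits on the reacting atoms, and here is the step as drawn on our board: `CC(C)(C)[C:9]#[N+:5][CH2-:1].C[C:2]#[CH:3]>>CC(C)(C)[C:9]1=[N:5][CH2:1][CH:3]=[C:2]1C`. On the left, C9 carries a tert-butyl group and is bonded to N5, and N5 in turn is bonded to the methylene end C1. The formal charges are plus on N5 and minus on C1. In the alkyne, C2 carries the methyl group and C3 carries a hydrogen.

The step drawn here, read from left to right, is a 1,3-dipolar cycloaddition of a nitrile ylide to an alkyne.

Two bonds form, C9-C2 and C1-C3. The drawn product has a ring of five members.

What should we look for before any numbers go up? The forecaster reasoned that a nitrile ylide is a high-energy dipole with a small frontier gap to the alkyne, so the climb should come at low cost. The forecaster thought that the tert-butyl group on C9 would add only a little to it. It reasoned that an unstable ylide and an alkyne pi bond would become two carbon-carbon sigma bonds, and it expected a downhill step.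

Now we need a convention for the count. Here the level is ωB97M-V/def2-TZVP//B3LYP-D3(BJ)/def2-SVP in the gas phase, energies are told in electronic energy and a barrier is measured from the separated molecules, save where something else is named. The calculation gives a 9.3 kcal/mol barrier above the separated molecules, in electronic energy at ωB97M-V/def2-TZVP//B3LYP-D3(BJ)/def2-SVP in the gas phase. The blind forecast of 9.0 kcal/mol for the barrier in electronic energy above the separated molecules at ωB97M-V/def2-TZVP//B3LYP-D3(BJ)/def2-SVP in the gas phase turned out 0.3 kcal/mol too low, which counts as a hit.

Let us walk through the kinds of energy, one at a time. Next on the board we write a 10.4 kcal/mol barrier above the separated molecules, in electronic energy with zero-point energy at ωB97M-V/def2-TZVP//B3LYP-D3(BJ)/def2-SVP in the gas phase. The enthalpy of activation is the heat content of the saddle point minus that of the reactants, with zero-point and thermal terms included. For this step we write a 9.9 kcal/mol barrier above the separated molecules, in enthalpy at ωB97M-V/def2-TZVP//B3LYP-D3(BJ)/def2-SVP in the gas phase. The free energy brings a 21.9 kcal/mol barrier above the separated molecules, in free energy (harmonic, 1 atm) at ωB97M-V/def2-TZVP//B3LYP-D3(BJ)/def2-SVP in the gas phase. Giving the low modes their own treatment, we arrive at a 22.0 kcal/mol barrier above the separated molecules, in free energy (low modes after Grimme, 1 atm) at ωB97M-V/def2-TZVP//B3LYP-D3(BJ)/def2-SVP in the gas phase. Then we change the standard state, and the harmonic entry becomes a 20.0 kcal/mol barrier above the separated molecules, in free energy (harmonic, 1 M) at ωB97M-V/def2-TZVP//B3LYP-D3(BJ)/def2-SVP in the gas phase. Its partner on the board is a 20.1 kcal/mol barrier above the separated molecules, in free energy (low modes after Grimme, 1 M) at ωB97M-V/def2-TZVP//B3LYP-D3(BJ)/def2-SVP in the gas phase.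

Where do we begin the count? The two partners also form a complex, and from that minimum the calculation has a 14.0 kcal/mol barrier above the complex of the two partners, in electronic energy at ωB97M-V/def2-TZVP//B3LYP-D3(BJ)/def2-SVP in the gas phase. In the free-energy column we note a 15.4 kcal/mol barrier above the complex of the two partners, in free energy (low modes after Grimme, 1 atm) at ωB97M-V/def2-TZVP//B3LYP-D3(BJ)/def2-SVP in the gas phase. Counted from the complex of the two partners the barrier in electronic energy at B3LYP-D3(BJ)/def2-SVP in the gas phase is 5.8 kcal/mol higher than counted from the separated molecules. One caution: in a basis of this size each partner borrows the other's basis functions once the two are close, which lowers the complex and the transition state by a few kcal/mol against the separated molecules (basis-set superposition).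

So where does the step lead? The path ends at a -88.6 kcal/mol reaction energy between the minima at the two ends of the path, in electronic energy at ωB97M-V/def2-TZVP//B3LYP-D3(BJ)/def2-SVP in the gas phase. We also note a -84.3 kcal/mol reaction energy between the minima at the two ends of the path, in electronic energy at B3LYP-D3(BJ)/def2-SVP in the gas phase. The separate molecules give a -93.4 kcal/mol reaction energy between the separate, relaxed molecules of the two sides, in electronic energy at ωB97M-V/def2-TZVP//B3LYP-D3(BJ)/def2-SVP in the gas phase. The blind forecast of -70.0 kcal/mol for the reaction energy in electronic energy between the separate, relaxed molecules of the two sides at ωB97M-V/def2-TZVP//B3LYP-D3(BJ)/def2-SVP in the gas phase turned out 23.4 kcal/mol too high.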